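Bonds to make and break, starting from the reaction as drawn: `C[CH:9]=[C:6]=O.COC(=O)OC[CH:3]=[O:2]>>COC(=O)OC[C@@H:3]1[C@@H:9](C)[C:6](=O)[O:2]1`. C9-C3 forms. C6-O2 forms. C9-C6 drops to a single bond. C3-O2 drops to a single bond.

Left side first, the ketene `C[CH:9]=[C:6]=O`. C9 carries one hydrogen and a methyl group and is double-bonded to C6. C6 has a second double bond, to its own oxygen. That oxygen has no label, and its bond to C6 stands on no list of changes, so it simply comes along as a carbonyl oxygen.

Right side, the aldehyde `COC(=O)OC[CH:3]=[O:2]`. C3 is the carbonyl carbon and carries one hydrogen, and O2 is the carbonyl oxygen. C3 is also attached to a methylene group, which leads through an oxygen to the methyl carbonate group. Nothing in that arm carries a label, so I treat it as baggage here: it is drawn the same on both sides of the arrow.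

Now the product, `COC(=O)OC[C@H:3]1[O:2][C:6](=O)[C@@H:9]1C`. Walk round it: C3 is bonded to C9, C9 to C6, C6 to O2, and O2 back to C3. The product is therefore a four-membered ring, a beta-lactone, with one oxygen in the ring and one carbonyl group on it. C6 is the lactone carbonyl carbon, and O2 is the ring oxygen. C3 and C9 each end up with four single bonds, and both are stereocentres as drawn. The methyl group sits on C9 and the carbonate arm on C3, so the two substituents stand on neighbouring ring atoms.

What does it cost to get from the two partners to that ring?

No structure was relaxed in a solvent: each number there rests on single points at the gas-phase geometries and is set against the gas phase; energies are electronic, at B3LYP-D3(BJ)/def2-SVP, the barrier counted from the complex of the two partners; 0.5 kcal/mol or less counts as about the same.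

The calculation puts this step at a barrier of 22.7 kcal/mol in the gas phase.

In acetonitrile the conductor-like model raises the barrier by 0.1 kcal/mol and SMD lowers it by 0.1 kcal/mol: both count as about the same as in the gas phase.

In toluene the conductor-like model raises the barrier by 0.1 kcal/mol and SMD lowers it by 0.1 kcal/mol: both count as about the same as in the gas phase.

In the conductor-like model the barrier comes out about the same in acetonitrile and in toluene: 0.0 kcal/mol apart.

By charge is meant the IAO charge.

The labelled atoms are C9 and C6 of the ketene and C3 and O2 of the aldehyde: C9-C3 and C6-O2 form, while C9-C6 and C3-O2 each drop to a single bond.

At the transition state the labelled atoms bear about as much charge, signs aside, as at the reactant end of the path.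

Of every 100 steps computed alike whose labelled atoms bear about as much charge, signs aside, at the transition state, acetonitrile in the conductor-like model lowers the barrier in 51, leaves it about the same in 33 and raises it in 16: this step is one of the 33 with about the same barrier; in SMD acetonitrile leaves this step's barrier about the same.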